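`N#Cc1cccc([C:2]2=[CH:9][CH:5]=[CH:6][CH2:7][S:10](=O)(=O)[CH2:4]2)c1`

Next to the sulfur atom S10 stand two methylene groups, C7 and C4, in this reaction: `N#Cc1cccc([C:2]2=[CH:9][CH:5]=[CH:6][CH2:7][S:10](=O)(=O)[CH2:4]2)c1>>N#Cc1cccc([C:2](/[CH:9]=[CH:5]\[CH:6]=[CH2:7])=[CH2:4])c1.O=[S:10]=O`. The step drawn here, read from left to right, is a cheletropic loss of sulfur dioxide from a 2,7-dihydrothiepine 1,1-dioxide to a hexa-1,3,5-triene whose middle double bond is cis along the chain. What does S10 carry in the reactant? It carries two oxygens, each doubly bonded, and the two methylene carbons, which makes it a member of a seven-membered ring. What sits on C4? You find S10 on one side and C2 on the other, along with two hydrogens. C2 is the substituted carbon of the ring: it bears a benzene ring, and the cyano group stands meta to that attachment on the benzene ring. C2 is doubly bonded to C9, which bears one hydrogen. C5 and C6 each bear one hydrogen too, and they share the second double bond of the seven-membered ring. C7 bears two hydrogens and links C6 to S10. Which bonds are lost? C7-S10 breaks and C4-S10 breaks, and S10 ends up with its two oxygens in sulfur dioxide. What is new in the carbon skeleton? C2-C4 rises to a double bond, C5-C9 rises to a double bond and C7-C6 rises to a double bond, while C9-C2 drops to a single bond and C6-C5 drops to a single bond. The ring has opened, and C4 and C7 are now the two methylene ends of an open chain. Both barriers count from the reactant at its lowest located minimum, at B3LYP-D3(BJ)/def2-SVP in the gas phase, with geometries and harmonic frequencies of that level; in this class one molecule passes through the saddle point. A barrier with zero-point energy is the electronic barrier plus the change in the energy that vibrations retain at absolute zero. This step has an electronic barrier of 21.3 kcal/mol; with zero-point energy it stands at 18.6 kcal/mol: a correction of -2.7 kcal/mol. -2.7 kcal/mol is the median correction over 109 of the class's steps, and -3.0 kcal/mol to -2.5 kcal/mol holds four in five of them; the step told here lies inside that range. On a further step of the class take 2.7 kcal/mol off the electronic barrier and keep a margin of 0.3 kcal/mol: that held in at least four of five counted steps. Checked on this step itself: 18.6 kcal/mol from the rule, 18.6 kcal/mol from the calculation, a distance of 0.0 kcal/mol, inside the margin. This step's electronic barrier is better taken from ωB97M-V/def2-TZVP, which on the same geometries gives 38.2 kcal/mol.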